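`[Pd+:3]([c:6]1c(ccnc1)CC([C@H](O)c1cn(c2c1cccc2)OCCC)=O)(<-[P:5](C(C)(C)C)(C(C)(C)C)C(C)(C)C)<-[OH:1][B-:2]([c:4]1sccc1)(O)O`

Next to Pd3 sit a pyridine ring through C6, a phosphorus ligand through P5 and a borate through its hydroxyl oxygen O1. Beside C6 the pyridine ring carries a side chain with a ketone and an alcohol, and that chain ends in an indole ring. B2 carries a thienyl ring and further hydroxyl groups. The step reads: `[Pd+:3]([c:6]1c(ccnc1)CC([C@H](O)c1cn(c2c1cccc2)OCCC)=O)(<-[P:5](C(C)(C)C)(C(C)(C)C)C(C)(C)C)<-[OH:1][B-:2]([c:4]1sccc1)(O)O>>[Pd:3](<-[P:5](C(C)(C)C)(C(C)(C)C)C(C)(C)C)([c:4]1sccc1)(<-[OH:1][B:2](O)O)[c:6]1c(CC([C@@H](c2cn(OCCC)c3c2cccc3)O)=O)ccnc1`. P5 belongs to tri-tert-butylphosphine. At the start C4 is bound to B2 and already reaches the fourth site on Pd3. The step is an aryl transfer from boron to palladium (a transmetalation). Pd3-C4 forms and C4-B2 breaks. The origin of both energies and geometries is a neural network potential named OrbMol v2.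

The forecaster read the start as a cationic, T-shaped palladium centre with the borate oxygen O1 bridging in and C4 leaning into the open site opposite P5, and took much of the reorganisation as done before the step began. What remained, in that reading, was a shift of the boron-carbon bonding pair onto palladium inside the tight ring of Pd3, O1, B2 and C4. The electron-rich thienyl carbon and the anionic borate both argued for an easy climb, while the weakened site opposite the strongly donating phosphine and the ring strain argued for some cost. For the end, the forecaster saw charge separation gone, a neutral diorganopalladium species holding neutral boric acid weakly through O1, and a sound new palladium-carbon bond, all of which pointed downhill in the gas phase. The loss of the borate's strong oxygen donation and the placing of C4 opposite P5 were taken to offset part of that gain, leaving a moderate release of energy. The saddle point was pictured as fairly early to central, with Pd3-C4 already near bonding length and C4-B2 clearly stretched.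

The calculation opens with the energies. Counting starts at the first minimum, with gas-phase electronic energy. The step begins with a climb of 5.3 kcal/mol to the saddle point. The path began from one starting conformer. The forecast of 9.0 kcal/mol for the barrier lay 3.7 kcal/mol too high. Counted from the start, the final form is 5.8 kcal/mol lower. The same profile holds 11.1 kcal/mol for the reverse step. For the end minus the start the forecast came to -14.0 kcal/mol, 8.2 kcal/mol too low. The potential was fitted to ωB97M-V in def2-TZVPD.

The geometry comes next, starting with the atoms around the metal. Around Pd3, C4 faces P5 and O1 faces C6 in the transition structure. At the transition state the angle C6-Pd3-O1 comes to 158°; it is 154° before the step and 155° after the step. The bond that the thienyl ring gains is the first to read. At the transition state Pd3-C4 stands at 2.13 Å; it is 2.35 Å before the step and 2.03 Å after the step. The guess for the forming bond at the transition state, 2.22 Å, turned out 0.09 Å too long. The bond that it loses follows. C4-B2 is 1.67 Å before the step and 2.04 Å in the transition state. The guess for the breaking bond at the saddle point, 1.88 Å, proved 0.16 Å too short. Inside the ring of Pd3, O1, B2 and C4 the remaining sides also move. Before the step B2-O1 is 1.54 Å, at the transition state 1.47 Å, after the step 1.40 Å. Before the step Pd3-O1 is 2.18 Å, at the saddle point 2.22 Å. The shape at boron completes the ring's account. At the saddle point the sum of the three oxygen-boron-oxygen angles at B2 comes to 343°; it is 328° before the step and 360° after the step. The bond from the metal to the pyridine ring stands outside this exchange. Pd3-C6 comes to 1.98 Å at the saddle, against 1.97 Å before the step and 1.98 Å after the step. This is a single step of the cycle, from a complex treated as formed.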